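`COC[N:1]=[N+:3]=[N-:4].CC[C:5](C)=[CH2:9]`

What is the barrier of the azide-alkene addition drawn below, and how far does that figure vary across the settings computed?

The bonds change in the ring of five reacting atoms at the transition state, N1, N3, N4, C5 and C9, of the reaction `COC[N:1]=[N+:3]=[N-:4].CC[C:5](C)=[CH2:9]>>CC[C@:5]1(C)[N:4]=[N:3][N:1](COC)[CH2:9]1`. Three of these atoms come from the azide `COC[N:1]=[N+:3]=[N-:4]`. They form a chain of nitrogens: N1 carries the methoxymethyl group, N3 in the middle bears the formal positive charge, and N4 at the far end bears the formal negative charge. The other two atoms come from the alkene `[CH2:9]=[C:5](C)CC`. C9 is its methylene end, with two hydrogens, and C5 is its substituted end, with a methyl group and an ethyl group.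

Each end of the nitrogen chain has to meet one end of the double bond. As drawn, N1 meets C9 and N4 meets C5, so the substituted nitrogen goes to the methylene end and the bare terminal nitrogen goes to the substituted carbon. Two bonds form, N1-C9 and N4-C5. C9-C5 drops to a single bond, and N1-N3 drops to a single bond. N3-N4 is drawn as a double bond on both sides of the arrow. No atom leaves: both reactants end up whole in the one product `CC[C@@:5]1(C)[CH2:9][N:1](COC)[N:3]=[N:4]1`. That product is a ring of five atoms as drawn, three nitrogens and two carbons, and the formal charges of the azide are gone from it. C5 is a stereocentre in the product, bonded to N4, C9, the methyl group and the ethyl group.

No structure was relaxed in a solvent: each number there rests on single points at the gas-phase geometries and is set against the gas phase; energies are electronic, at B3LYP-D3(BJ)/def2-SVP, the barrier counted from the complex of the two partners; 0.5 kcal/mol or less counts as about the same. The calculation finds a barrier of 19.6 kcal/mol in the gas phase. For acetonitrile, the conductor-like model raises the barrier by 0.1 kcal/mol; SMD lowers it by 0.4 kcal/mol: both count as about the same as in the gas phase. For toluene, the conductor-like model raises the barrier by 0.1 kcal/mol; SMD lowers it by 0.6 kcal/mol: the first counts as about the same as in the gas phase. Between the two solvents in the conductor-like model the barrier differs by 0.0 kcal/mol, which counts as about the same. By charge is meant the IAO charge. The labelled atoms as drawn are the three azide nitrogens N1, N3 and N4 and the two alkene carbons C5 and C9, and the bonds that change at them are N1-C9 and N4-C5, which form, N1-N3 and C9-C5, which drop to single bonds, and N3-N4, drawn double on both sides. At the transition state the labelled atoms bear 0.34 e less charge, signs aside, than at the reactant end of the path. Of every 100 steps computed alike whose labelled atoms bear over 0.10 e less charge, signs aside, at the transition state, acetonitrile in the conductor-like model lowers the barrier in 31, leaves it about the same in 36 and raises it in 33: this step is one of the 36 with about the same barrier; in SMD acetonitrile leaves this step's barrier about the same.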